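What does the step `C=[C:2]([N:6]=[CH2:5])[CH3:1]>>C=[C-:2][N+:6](=[CH2:5])[CH3:1]` do to its bonds, and what margin belongs on the barrier of a further step of its class? In the reactant `C=[C:2]([N:6]=[CH2:5])[CH3:1]`, C2 carries three groups: the methyl group whose carbon is C1, a methylene joined to it by a double bond, and N6. N6 has two neighbours, C2 and the methylene end C5, and C5 is joined to it by a double bond. No atom of the reactant bears a formal charge, and the molecule has no ring. The product is `C=[C-:2][N+:6](=[CH2:5])[CH3:1]`. Sorted by what happens to the bonds, this step stands with steps that start from one molecule, from two public data sets, recomputed at one level, in which likewise a carbon-nitrogen bond forms and a carbon-carbon bond breaks. Of a structure only the changing bonds, and which of them have an atom in common, decide on membership; 10 non-hydrogen atoms is the largest member's size.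

The reacting atoms C2 and N6 are direct neighbours in the reactant, and C1 carries three hydrogens. The bond that breaks is C1-C2, and the bond that forms is C1-N6. These two bonds have C1 in common, so the methyl group ends on the atom next to the one that holds it in the reactant. New in the product is C1-N6, which gives N6 three carbon neighbours and a formal positive charge. C2 now has two neighbours, its methylene and N6, bears no hydrogen and carries a formal negative charge. The two formal charges stand on adjacent atoms, and the molecule is neutral overall.

Measured from the minimum at the reactant end of the path, the two barriers share one level, B3LYP-D3(BJ)/def2-SVP, which also gave geometries and harmonic frequencies; the gas counts as ideal, 1 atm, 298.15 K; in this class one molecule passes through the saddle point. To reach a free energy of activation the electronic barrier is corrected for zero-point energy, for thermal enthalpy and, through minus the temperature times its change, for entropy. This step's barrier is 97.6 kcal/mol in electronic energy and 93.5 kcal/mol in free energy: a correction of -4.1 kcal/mol. -0.9 kcal/mol is the entropy term by itself: translation and nearly all rotation of the single molecule carry through to the saddle point unchanged. Among 250 steps of this class the correction runs from -3.3 kcal/mol to -1.3 kcal/mol in four cases of five, with -2.0 kcal/mol as its median; the step told here lies under that range. An estimate for a further step of the class: its electronic barrier with 2.0 kcal/mol taken off, give or take 1.3 kcal/mol; at least four counted steps in five bear that out. On this step the rule predicts 95.6 kcal/mol, the calculation finds 93.5 kcal/mol, 2.1 kcal/mol away, outside the margin.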